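How high is the barrier of this step, and what do other levels of theory give for it?

Start with the bonds that the reaction `C[Si:9]Cl.C[SiH3:6]>>C[Si@@H:9](Cl)[SiH2:6]C` asks for: Si9-Si6 forms, Si9-H6 forms and Si6-H6 breaks. Now read the two sides. On the left, Si9 has two bonds, one to a methyl group and one to chlorine. On the right, it has four: those two groups, H6 and Si6. Si6 carries a methyl group on both sides. It starts with three hydrogens and ends with two, and the one it has lost, H6, now stands on Si9. Nothing else in the drawing changes.

The step drawn here, read from left to right, is an insertion of a silylene into the Si-H bond of a hydrosilane. The silylene in this step bears a hetero atom on its silicon.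

The saddle point of this step and the minima on both sides were optimised at B3LYP-D3(BJ)/def2-SVP, in the gas phase. Every other level below is a single-point calculation on those structures. That leaves three questions for you to hold on to. How high does the saddle point stand above the two separated molecules? How much energy lies between the two sides of the step? And how far do those numbers differ when the level changes?

Energies are given in electronic energy at B3LYP-D3(BJ)/def2-SVP in the gas phase, unless something else is named, and a barrier is counted from the separated molecules. For the height of the saddle point, the calculation gives a barrier in electronic energy above the separated molecules at B3LYP-D3(BJ)/def2-SVP in the gas phase that comes to 5.0 kcal/mol. For the whole step, from silylene and hydrosilane to the product, it arrives at a reaction energy in electronic energy between the separate, relaxed molecules of the two sides at B3LYP-D3(BJ)/def2-SVP in the gas phase that comes to -44.7 kcal/mol.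

Now take the other two levels one at a time. The saddle point here comes out with a barrier in electronic energy above the separated molecules at B3LYP/def2-SVP//B3LYP-D3(BJ)/def2-SVP in the gas phase that comes to 10.0 kcal/mol. The two sides of the step are then separated by a reaction energy in electronic energy between the separate, relaxed molecules of the two sides at B3LYP/def2-SVP//B3LYP-D3(BJ)/def2-SVP in the gas phase that comes to -39.6 kcal/mol. Set that barrier beside the first one: going from B3LYP-D3(BJ)/def2-SVP to B3LYP/def2-SVP//B3LYP-D3(BJ)/def2-SVP, in electronic energy in the gas phase, raises the barrier, counted from the separated molecules, by 5.0 kcal/mol.

For the saddle point, the computed value is a barrier in electronic energy above the separated molecules at ωB97M-V/def2-TZVP//B3LYP-D3(BJ)/def2-SVP in the gas phase that comes to 4.9 kcal/mol. For the step as a whole, the same calculation has a reaction energy in electronic energy between the separate, relaxed molecules of the two sides at ωB97M-V/def2-TZVP//B3LYP-D3(BJ)/def2-SVP in the gas phase that comes to -42.5 kcal/mol. Set this barrier beside the first one as well: going from B3LYP-D3(BJ)/def2-SVP to ωB97M-V/def2-TZVP//B3LYP-D3(BJ)/def2-SVP, in electronic energy in the gas phase, moves the barrier, counted from the separated molecules, by 0.1 kcal/mol, which counts as about the same.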